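Let us put both partners on the board and read what sits where. On one side we have `Cl[C:3]#[N+:2][O-:5]`: C3 carries the chlorine and is bonded to N2, N2 is bonded to O5, and the formal charges stand as plus on N2 and minus on O5. On the other side we have `C[C@H](Br)[CH:4]=[O:6]`: C4 is the carbonyl carbon, double-bonded to O6, it carries one hydrogen, and right next to it stands a carbon bearing a bromine and a methyl group.

The whole step is drawn as `Cl[C:3]#[N+:2][O-:5].C[C@H](Br)[CH:4]=[O:6]>>C[C@H](Br)[C@H:4]1[O:5][N:2]=[C:3](Cl)[O:6]1`. The step drawn here, read from left to right, is a 1,3-dipolar cycloaddition of a nitrile oxide to a carbonyl group. In the drawing, two bonds form: C3-O6 and O5-C4. C3-N2 is drawn triple on the left and double on the right; O6-C4 is drawn double on the left and single on the right. O5-N2 is a single line in both drawings. The chlorine stays on C3, and the carbon with the bromine stays on C4. The product as drawn has a five-membered ring made of two carbons, two oxygens and one nitrogen, and it carries no formal charges. In the ring, N2 stands between O5 and C3, and O6 stands between C3 and C4. C4 now bears both O5 and O6, and it is drawn with a defined configuration.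

Before we walk the path, we fix our conventions. Energies are given in electronic energy at B3LYP-D3(BJ)/def2-SVP in the gas phase, unless something else is named, and a barrier is counted from the complex of the two partners. Bond orders are Wiberg bond orders in the IAO basis and charges are IAO charges.

We take the path from the reactant end and keep our eyes on C3-O6 and O5-C4, and at 4% of the stretch of the path in which the bonds change the electronic energy at B3LYP-D3(BJ)/def2-SVP in the gas phase is 6.9 kcal/mol above the complex of the two partners, with C3-O6 at 2.37 Å (bond order 0.05), O5-C4 at 2.44 Å (0.08).

How high does the climb go? The calculation gives a 12.9 kcal/mol barrier in electronic energy above the complex of the two partners at B3LYP-D3(BJ)/def2-SVP in the gas phase. Right beside it stands a 13.9 kcal/mol barrier in electronic energy above the complex of the two partners at ωB97M-V/def2-TZVP//B3LYP-D3(BJ)/def2-SVP in the gas phase.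

Where does the transition state lie? The transition state lies at 37% of the stretch of the path in which the bonds change. How far have the bond changes come there? Judged by how far the bond changes have come at the transition state, 27% on average (under 40% early, over 60% late), the transition state is early; the per cent of the stretch says where it lies on the way, which is another measure. At C3-O6 and O5-C4 we read that at 37% of the stretch of the path in which the bonds change the electronic energy at B3LYP-D3(BJ)/def2-SVP in the gas phase is 12.9 kcal/mol above the complex of the two partners, with C3-O6 at 1.98 Å (bond order 0.28), O5-C4 at 2.16 Å (0.27).

At 37% of that stretch the path is not yet at its end: the energy there lies 45.8 kcal/mol above the minimum at the product end of the path. Next comes a reaction energy in electronic energy between the minima at the two ends of the path at B3LYP-D3(BJ)/def2-SVP in the gas phase that comes to -32.9 kcal/mol. With the geometries unchanged, a better level, ωB97M-V/def2-TZVP, gives this step a reaction energy of -42.9 kcal/mol.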